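`O=[C:7]1O[CH:6]1[CH:1](O)[O:8]O`

Three bonds have to be made or broken here, C7-O8, C6-C7 and C1-O8, and you read them off the reaction as drawn: `O=[C:7]1O[CH:6]1[CH:1](O)[O:8]O>>O=[C:7](O/[CH:6]=[CH:1]\O)[O:8]O`. In this step, as in every member of its class, a carbon-oxygen bond forms, a carbon-carbon bond breaks, a carbon-oxygen bond breaks and a carbon-carbon single bond becomes a double bond; the members are steps that start from one molecule, all from two public data sets and recomputed here. For the class it counts which bonds change and which of them share an atom, nothing else in the molecule; no member has more than 10 non-hydrogen atoms.

What is the reactant? You are looking at one molecule built on a three-membered ring of C6, C7 and one oxygen. C7 is the carbonyl carbon of that ring, and C6 carries a hydrogen and the side chain that starts at C1. And C1? It bears a hydrogen, a hydroxyl group and a hydroperoxy group, and O8 is the oxygen of that group bonded to carbon. Where does O8 go? C7-O8 forms and C1-O8 breaks, so the hydroperoxy group passes from C1 to C7. What gives way at C7? C6-C7 breaks, and that opens the three-membered ring. Between the two remaining carbons, C1-C6 rises to a double bond. At the saddle point the reacting atoms C7, O8, C1 and C6 form a ring of four atoms. What do you have at the end? The product is an open chain: C7 carries the carbonyl oxygen, the hydroperoxy group through O8 and an oxygen leading to C6, and the new double bond joins C6 to C1, with the hydroxyl group on C1.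

The geometries come from B3LYP-D3(BJ)/def2-SVP; the barriers, electronic energies in the gas phase, count from the minimum at the reactant end of the path. At B3LYP-D3(BJ)/def2-SVP this step's barrier is 43.7 kcal/mol, at ωB97M-V/def2-TZVP 46.6 kcal/mol: a move by +2.9 kcal/mol. In its class, 343 steps computed alike, the same change comes to +3.6 kcal/mol in the median and to between +0.9 kcal/mol and +6.6 kcal/mol in eight of ten: this step lies inside that span. For a next step of this class computed alike: add the class's median to the barrier at B3LYP-D3(BJ)/def2-SVP and allow for 3.0 kcal/mol: in eight of ten or more of these steps the sum lay that near the barrier at ωB97M-V/def2-TZVP. If nothing is added, this step's barrier at B3LYP-D3(BJ)/def2-SVP is 2.9 kcal/mol off the one at ωB97M-V/def2-TZVP; once the median is added the distance is 0.7 kcal/mol (the sum: 47.3 kcal/mol): within the allowance. This step belongs to the 343 steps counted.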